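Notes to self on the fragmentation of `[H]/N=[C:2](/[NH2:7])[N:5](C)[C:6](=C)N`. The ring in which everything happens has four atoms: C2, N5, C6 and N7. In the reactant, with labels `[H]/N=[C:2](/[NH2:7])[N:5](C)[C:6](=C)N`, three of its four edges are already bonds. C2 carries the amino nitrogen N7, C2 is joined to N5, and N5 is joined to C6. N5 also bears a methyl group, and C6 is the carbon with a methylene end and an amino group of its own. The fourth edge, from C6 to N7, is open.

The whole reaction is `[H]/N=[C:2](/[NH2:7])[N:5](C)[C:6](=C)N>>C[N:5]=[C:2]=N.C=[C:6](N)[NH2:7]`. Reading the bonds off the drawing: C6-N7 forms, N5-C6 breaks, C2-N7 breaks. The amino group N7 thus moves from C2 to C6, and the molecule comes apart into `C[N:5]=[C:2]=N` and `C=C(N)N`. N5 and C2 stay joined in the fragment that keeps the methyl group.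

Questions to carry along. Where on the path does the transition state lie? Do the three bonds change side by side, or does one of them trail? How high is the barrier?

Conventions, said once. For the energies, what follows is electronic energy at B3LYP-D3(BJ)/def2-SVP in the gas phase wherever nothing else is named, with each barrier counted from the minimum at the reactant end of the path. For the bonding, bond orders are Wiberg bond orders in the IAO basis.

Now walk the path from the reactant end, watching the open edge of the ring and the two edges that have to go. At the opening look, 25% into the stretch of the path in which the bonds change, the electronic energy at B3LYP-D3(BJ)/def2-SVP in the gas phase stands at 26.6 kcal/mol above the minimum at the reactant end of the path; C6-N7 is 2.25 Å long (bond order 0.05), N5-C6 is 1.47 Å long (0.96), C2-N7 is 1.43 Å long (0.99).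

Next thing to find is the top of the climb and what the ring looks like there. For its place, the transition state lies at 50% of the stretch of the path in which the bonds change. At that spot, 50% into the stretch of the path in which the bonds change, the electronic energy at B3LYP-D3(BJ)/def2-SVP in the gas phase stands at 65.3 kcal/mol above the minimum at the reactant end of the path; C6-N7 is 1.67 Å long (bond order 0.67), N5-C6 is 1.75 Å long (0.55), C2-N7 is 1.49 Å long (0.87). The calculation puts the climb at a barrier of 65.3 kcal/mol in electronic energy above the minimum at the reactant end of the path at B3LYP-D3(BJ)/def2-SVP in the gas phase. A single point on the same geometry returns a barrier of 64.5 kcal/mol in electronic energy above the minimum at the reactant end of the path at ωB97M-V/def2-TZVP//B3LYP-D3(BJ)/def2-SVP in the gas phase.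

That leaves the question of sequence. The edge to keep an eye on past the top is the one between C2 and the migrating nitrogen. On that matter, along the path C2-N7 lags behind C6-N7. Likewise, along the path C2-N7 lags behind N5-C6. For the overall form of the path, along the path the bonds change in one stage.

Finally, look at the product end, where the two fragments are taking their drawn forms and the ring is opening on two sides. There, 99% into the stretch of the path in which the bonds change, the electronic energy at B3LYP-D3(BJ)/def2-SVP in the gas phase stands at 35.9 kcal/mol above the minimum at the reactant end of the path; C6-N7 is 1.40 Å long (bond order 1.08), N5-C6 is 2.72 Å long (0.00), C2-N7 is 2.15 Å long (0.17).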